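Here is the step, start to end: `[Pd:2](<-[P:1](C)(C)c1ccccc1)([C@H:4](C(=O)OC)[CH2:6]c1nc(C(=O)N=C(N)N)c(nc1NCC=C)N)[Cl:5]>>[PdH:2]<-1(<-[CH:6](c2c(NCC=C)nc(c(n2)C(N=C(N)N)=O)N)=[CH:4]1C(OC)=O)([Cl:5])<-[P:1](C)(c1ccccc1)C`. Begin at the acyl guanidine at the far end of the drawing and cross its carbonyl onto the pyrazine ring. That ring also carries an amino group and an allylamino group, whose terminal alkene stays untouched. Leave the ring at C6, which holds H6 and connects to C4, and C4 bears a methyl ester and sits on Pd2. What happens here is a beta-hydride elimination at palladium. In the drawing Pd2-H6 forms while C6-H6 breaks; C6 joins Pd2 as part of the bound alkene. Geometries and energies stem from a neural network potential named OrbMol v2. Now look around the metal. The ligands on Pd2 at the start include dimethylphenylphosphine and chloride. At the start H6 and C6 are held by Pd2 in an agostic contact, which the drawing does not show. On Pd2, C4 lies opposite P1 at the start and the former H6 opposite Cl5 at the end, and no rearranged form was calculated. At the end the two groups on the bound alkene stand on one side of the double bond.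

The forecast came first, from a note on the starting form, the drawing and the kind of step, with no number in hand. The forecaster saw H6 already leaning onto Pd2 with the bond to C6 stretched, and reasoned that with no rotation or ligand loss required the barrier would be small, mostly the cost of moving H6 and tightening C4-C6. Chloride seemed a weak director, which suited the incoming hydride on the site opposite it, while C4 sat opposite the phosphine, an unhappy pairing of strong donors that turning C4 into an alkene end would relieve. The forecaster also judged C6-H6 activated, being benzylic to the electron-poor ring, and thought the new alkene, conjugated with ring and ester, would accept back-donation from the metal well. Against all that stood a fairly stable agostic start, a real carbon-hydrogen bond traded for a metal hydride, and a neutral chloride complex less eager than a cationic one. The call was therefore a mildly uphill step, with the end lying not far below the saddle. The saddle itself was pictured as late-looking, the hydride on Pd2 almost finished and the bond from C6 to H6 well stretched.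

Now the calculation, geometry first. How late is the saddle? C6-H6 is 1.21 Å in the first minimum and 1.70 Å at the transition state. For C6-H6 at the transition state the guess stood at 1.46 Å, 0.24 Å too short. At the transition state Pd2-H6 is 1.55 Å, in the second minimum 1.54 Å. The guess for Pd2-H6 at the saddle point, 1.59 Å, turned out 0.04 Å too long. What does the carbon frame do meanwhile? Pd2-C6 is 2.28 Å in the first minimum and 2.24 Å at the saddle. In the first minimum Pd2-C4 is 2.03 Å, at the transition state 2.14 Å, in the second minimum 2.31 Å. At the saddle point C4-C6 is 1.41 Å; it is 1.49 Å in the first minimum and 1.36 Å in the second minimum. And the partners that stay on the metal throughout? Pd2-P1 measures 2.29 Å at the saddle, against 2.35 Å in the first minimum and 2.23 Å in the second minimum. Pd2-Cl5 measures 2.36 Å in the transition state, against 2.31 Å in the first minimum and 2.41 Å in the second minimum.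

Energies next, starting with where they come from. OrbMol v2 was fitted to ωB97M-V/def2-TZVPD; a small network trained at that level on similar steps corrected the electronic energies. The electronic energies hold no zero-point energy, while a hydrogen moves in this step. Gas-phase electronic energy is meant, counted from the starting minimum. The climb tops out at a saddle point 5.4 kcal/mol above the start. The path began from a single initial conformer. The guess for the barrier, 6.5 kcal/mol, ended up 1.1 kcal/mol too high. The end lies 2.3 kcal/mol above the start. For end minus start the forecast came to 3.5 kcal/mol, 1.2 kcal/mol too high.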